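Look at `CCC(CC)[S@@H+:2][SiH2-:5]>>CCC(CC)[S:2][SiH3:5]`: Si5-H2 has to form and S2-H2 has to break. As drawn, S2 wears a plus sign and Si5 a minus sign, the two atoms are bonded to each other, and H2 has to cross from the one to the other, leaving a neutral product. S2 also holds a carbon that carries two ethyl groups. The second reaction is `Fc1ccc(C(c2ccc(F)cc2)[S@H+:2][SiH2-:5])cc1>>Fc1ccc(C(c2ccc(F)cc2)[S:2][SiH3:5])cc1`. The same three atoms do the same job there, and the one change is on that carbon: two 4-fluorophenyl groups stand where the two ethyl groups stood. The changed groups sit next to S2, which loses a bond, and away from Si5, which gains one.

What does this swap do to the barrier for moving the hydrogen? What does each transition state look like? And where does each member end up?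

Unless something else is named, barriers are counted from the reactant at its lowest located minimum and given in electronic energy, in the gas phase, at ωB97M-V/def2-TZVP//B3LYP-D3(BJ)/def2-SVP. Turning to the hydrogen shift itself, from the ethyl member to the 4-fluorophenyl member the barrier in electronic energy above the reactant at its lowest located minimum at ωB97M-V/def2-TZVP//B3LYP-D3(BJ)/def2-SVP in the gas phase goes down by 1.7 kcal/mol, from 20.0 kcal/mol to 18.3 kcal/mol.

The place to look now is the transition state of each member. By bond order is meant the Wiberg bond order in the IAO basis, by charge the IAO charge, at B3LYP-D3(BJ)/def2-SVP. The changed groups stand next to S2. The bond to ask about is S2-H2, and then Si5-H2. How far has each come, and is one of them out in front? On that question, at the transition state of the ethyl member, Si5-H2 and S2-H2 are about equally far along. Along the path, the transition state is central in both members. Set side by side, the two members are about the same in the mean share of their change in bond order that the two forming and breaking bonds have made, the charge on Si5, the charge on H2 and the synchronicity, all at the transition state.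

S2 is the atom next to the changed groups, and it gives up H2. Its charge at the saddle point is the next thing to read. In the calculation, the charge on S2 at the transition state of the ethyl member, -0.06 e, is more negative than that at the transition state of the 4-fluorophenyl member, -0.03 e.

Where does the step end? The drawn product has a neutral sulfur bonded to a silicon that now holds three hydrogens. As computed, the reaction energy in electronic energy between the reactant and the product, each at its lowest located minimum at ωB97M-V/def2-TZVP//B3LYP-D3(BJ)/def2-SVP in the gas phase for the ethyl member, -43.5 kcal/mol, is higher than that for the 4-fluorophenyl member, -46.3 kcal/mol.

Last comes the pair of barriers at the level that produced the structures themselves. In that reading, the barrier in electronic energy above the reactant at its lowest located minimum at B3LYP-D3(BJ)/def2-SVP in the gas phase for the ethyl member, 16.3 kcal/mol, is higher than that for the 4-fluorophenyl member, 14.6 kcal/mol.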